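Student: Which atoms of these two molecules join in this step, and what sits at them?

Tutor: Read the groups at the reacting atoms off the drawing: `[CH:6]#[N+:3][NH-:1].c1ccc(C[C:8]#[CH:7])nc1>>c1ccc(C[c:8]2[nH:1][n:3][cH:6][cH:7]2)nc1`. As drawn, from left to right, this step is a 1,3-dipolar cycloaddition of a nitrile imine to an alkyne. In the nitrile imine, C6 carries one hydrogen and a triple bond to N3, the middle atom, which bears a formal positive charge. N3 is singly bonded to N1, which carries one hydrogen and a formal negative charge. The alkyne is a terminal one: C7 carries one hydrogen, and C8, the other carbon of the triple bond, carries a methylene group. That methylene group links C8 to a pyridine ring, at the ring carbon next to the ring nitrogen. Two bonds form: C6-C7 joins the carbon end of the nitrile imine to the terminal alkyne carbon, and N1-C8 joins its nitrogen end to the alkyne carbon bearing the methylene group. N1, N3, C6, C7 and C8 make up the new ring of the product, a pyrazole, drawn with no formal charge. C6-N3 and C7-C8, both drawn triple in the reactants, are ring bonds in the product.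

A barrier is counted from the separated molecules; every barrier here is an electronic energy at B3LYP-D3(BJ)/def2-SVP; every structure stays as optimised in the gas phase; a solvent model changes the energy alone. For this step a barrier of 3.7 kcal/mol in the gas phase stands beside one of 5.5 kcal/mol in a conductor-like polarizable continuum model of toluene: the change of medium shifts the barrier by +1.8 kcal/mol. In the class as counted, 341 steps, eight of ten shifts lie from +0.8 kcal/mol to +1.7 kcal/mol, around a median of +1.2 kcal/mol; this step is one of the counted; it lies above that span. Where a further step of this class comes in, the estimate of the barrier in the conductor-like model of toluene is the value in the gas phase plus 1.2 kcal/mol, in most cases within 0.5 kcal/mol, the span's greatest distance from the median; such a margin leaves the continuum model's own error aside. Worked through for this step, 3.7 kcal/mol plus 1.2 kcal/mol equals 4.9 kcal/mol; the calculation in the conductor-like model of toluene gives 5.5 kcal/mol; the two lie 0.6 kcal/mol apart, outside the margin; with nothing added the gap would be 1.8 kcal/mol.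

How often such an estimate holds was counted on some computed cases of the class; for further cases it may hold less often.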